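Two bonds have to be made in `C[N+:8](=[CH2:2])[N-:9]C(=O)C(F)(F)F.FC(F)(F)C[C:5]#[CH:7]>>C[N:8]1[CH2:2][C:5](CC(F)(F)F)=[CH:7][N:9]1C(=O)C(F)(F)F`: C2-C5 and N9-C7. Nothing is broken outright in the drawing. C2-N8 drops to a single bond, and C5-C7, drawn triple on the left, is drawn double on the right. The step drawn here, read from left to right, is a 1,3-dipolar cycloaddition of an azomethine imine to an alkyne.

Let us take the partners in turn and write them on the board with their labels. In `C[N+:8](=[CH2:2])[N-:9]C(=O)C(F)(F)F` the chain of three atoms runs C2, N8, N9. C2 is a methylene end, joined to N8 by a double bond. N8 carries a methyl group and the positive charge. N9 carries the negative charge and an acyl group, whose carbonyl carbon bears a trifluoromethyl group. In `FC(F)(F)C[C:5]#[CH:7]` the triple bond runs from C5 to C7. C7 is the terminal carbon and holds a hydrogen. C5 holds a methylene group, and that methylene carries another trifluoromethyl group.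

Now we pair the ends: C2 goes to C5, and N9 goes to C7. In `CN1CC(CC(F)(F)F)=CN1C(=O)C(F)(F)F` we count a ring of five atoms. Both nitrogens in it are neutral as drawn, and they are still bonded to one another.

To talk about heights and bonds, we fix our terms: unless the sentence names something else, read every energy as electronic energy at B3LYP-D3(BJ)/def2-SVP in the gas phase and every barrier as measured from the complex of the two partners. Likewise, by bond order is meant the Wiberg bond order in the IAO basis.

Where does the transition state lie? The transition state comes at 36% of the stretch of the path in which the bonds change. We look at C2-C5 and N9-C7 there: the point at 36% of the stretch of the path in which the bonds change has an electronic energy at B3LYP-D3(BJ)/def2-SVP in the gas phase of 12.5 kcal/mol above the complex of the two partners, with 2.23 Å for C2-C5 (bond order 0.31), 2.27 Å for N9-C7 (0.26).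

How far have the two forming bonds come at that saddle point? The two forming bonds have made 27% of their change in bond order at the transition state, on average: by that measure (under 40% early, over 60% late) it is early; where it lies on the way, in per cent of the stretch, is another measure.

How high is the barrier? The calculation gives a barrier of 12.5 kcal/mol above the complex of the two partners, in electronic energy at B3LYP-D3(BJ)/def2-SVP in the gas phase. Beside it stands a barrier of 16.1 kcal/mol above the complex of the two partners, in electronic energy at ωB97M-V/def2-TZVP//B3LYP-D3(BJ)/def2-SVP in the gas phase.

Along the path the bonds change in one stage. Then we look again at C2-C5 and N9-C7: the point at 75% of the stretch of the path in which the bonds change has an electronic energy at B3LYP-D3(BJ)/def2-SVP in the gas phase of 13.5 kcal/mol below the complex of the two partners, with 1.64 Å for C2-C5 (bond order 0.89), 1.88 Å for N9-C7 (0.74).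

The point at 75% of that stretch is not the path's end: its energy stands 42.2 kcal/mol above the minimum at the product end of the path. For the whole step we have a reaction energy of -55.7 kcal/mol between the minima at the two ends of the path, in electronic energy at B3LYP-D3(BJ)/def2-SVP in the gas phase.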